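What is the barrier of the step `CC(=O)[N-:3][N+:5](C)=[CH2:8].CO[C:4](C)=[CH2:9]>>CO[C@@:4]1(C)[N:3](C(C)=O)[N:5](C)[CH2:8][CH2:9]1`, and which numbers can stand for it?

Two bonds have to form, C8-C9 and N3-C4. In the same step, C8-N5 drops to a single bond and C9-C4 drops to a single bond. In the first molecule, N3 carries the acetyl group and the negative formal charge, N5 carries a methyl group and the positive formal charge, and C8 is a methylene end joined to N5 by a double bond. In its partner, C4 bears a methoxy group and a methyl group, and C9 is the methylene end of the double bond. The product `CO[C@]1(C)CCN(C)N1C(C)=O` holds a five-membered ring.

The step drawn here, read from left to right, is a 1,3-dipolar cycloaddition of an azomethine imine to an alkene.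

The transition state has the exo shape, with the methyl group on the alkene as the reference group. How high does this saddle point lie? Does one number describe it, or does the number move with the kind of energy? Where does the step end?

A barrier needs a convention before it has a value. Here the level is ωB97M-V/def2-TZVP//B3LYP-D3(BJ)/def2-SVP in the gas phase, energies are told in electronic energy and a barrier is measured from the separated molecules, save where something else is named. On that footing, the calculation gives a barrier of 11.1 kcal/mol in electronic energy above the separated molecules at ωB97M-V/def2-TZVP//B3LYP-D3(BJ)/def2-SVP in the gas phase.

The ladder of energies starts from this value. Its first rung brings a barrier of 12.5 kcal/mol in electronic energy with zero-point energy above the separated molecules at ωB97M-V/def2-TZVP//B3LYP-D3(BJ)/def2-SVP in the gas phase. The same rung can also be read as a shift: going from electronic energy to electronic energy with zero-point energy at B3LYP-D3(BJ)/def2-SVP in the gas phase raises the barrier, counted from the separated molecules, by 1.4 kcal/mol.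

Enthalpy is the next rung. The enthalpy of activation is the difference in enthalpy between the saddle point and the separated molecules, with the thermal energy of motion and the pressure-volume term included. For this pair of molecules, the computed value is a barrier of 12.0 kcal/mol in enthalpy above the separated molecules at ωB97M-V/def2-TZVP//B3LYP-D3(BJ)/def2-SVP in the gas phase. Read as a shift, going from electronic energy to enthalpy at B3LYP-D3(BJ)/def2-SVP in the gas phase moves the barrier, counted from the separated molecules, by 0.9 kcal/mol: the two values count as about the same.

Free energy comes after that. The saddle point then stands at a barrier of 25.7 kcal/mol in free energy (harmonic, 1 atm) above the separated molecules at ωB97M-V/def2-TZVP//B3LYP-D3(BJ)/def2-SVP in the gas phase. As a shift, going from electronic energy to free energy (harmonic, 1 atm) at B3LYP-D3(BJ)/def2-SVP in the gas phase raises the barrier, counted from the separated molecules, by 14.6 kcal/mol.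

The treatment of the low modes is the next choice. With the low modes after Grimme, the same saddle point has a barrier of 26.1 kcal/mol in free energy (low modes after Grimme, 1 atm) above the separated molecules at ωB97M-V/def2-TZVP//B3LYP-D3(BJ)/def2-SVP in the gas phase. Here too there is a shift: going from electronic energy to free energy (low modes after Grimme, 1 atm) at B3LYP-D3(BJ)/def2-SVP in the gas phase raises the barrier, counted from the separated molecules, by 15.0 kcal/mol.

The standard state is the last choice, and it applies to both treatments. The harmonic treatment now yields a barrier of 23.8 kcal/mol in free energy (harmonic, 1 M) above the separated molecules at ωB97M-V/def2-TZVP//B3LYP-D3(BJ)/def2-SVP in the gas phase, and its shift reads as follows in full: going from electronic energy to free energy (harmonic, 1 M) at B3LYP-D3(BJ)/def2-SVP in the gas phase raises the barrier, counted from the separated molecules, by 12.7 kcal/mol. The treatment after Grimme yields a barrier of 24.2 kcal/mol in free energy (low modes after Grimme, 1 M) above the separated molecules at ωB97M-V/def2-TZVP//B3LYP-D3(BJ)/def2-SVP in the gas phase. For this last case, going from electronic energy to free energy (low modes after Grimme, 1 M) at B3LYP-D3(BJ)/def2-SVP in the gas phase raises the barrier, counted from the separated molecules, by 13.1 kcal/mol.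

What remains is the end of the path, the five-membered ring.

The step has a reaction energy of -29.1 kcal/mol in electronic energy between the minima at the two ends of the path at B3LYP-D3(BJ)/def2-SVP in the gas phase.

The step has a reaction energy of -34.3 kcal/mol in electronic energy between the minima at the two ends of the path at ωB97M-V/def2-TZVP//B3LYP-D3(BJ)/def2-SVP in the gas phase.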